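Which bonds have to be broken and which made in the step `COc1ccccc1[C@@H:3]1[CH2:2][C:8](=O)[N:1]1C>>COc1ccccc1[CH:3]=[CH2:2].C[N:1]=[C:8]=O`, and what is each molecule on its two sides? The step drawn here, read from left to right, is a [2+2] cycloreversion of a beta-lactam to an alkene and an isocyanate. C2-C8 and C3-N1 are the two bonds that break. They are opposite edges of the ring: N1 and C8 end up in one product molecule, C2 and C3 in the other. C2-C3 rises to a double bond, and N1-C8 rises to a double bond; these two double bonds are what is new on the product side. The reactant is a cyclic amide, a four-membered ring of one nitrogen and three carbons. N1 is the amide nitrogen and bears a methyl group. C8 is the carbonyl carbon. C2 is the ring methylene. C3 bears one hydrogen and an aryl ring with a methoxy group ortho to the point of attachment, and it is the one stereocentre of the drawing. Two molecules stand on the product side. The alkene has C2 as its terminal methylene and C3 as the vinyl carbon on the aryl ring, and C3 is no stereocentre there. The isocyanate is methyl isocyanate, in which C8 carries double bonds to N1 and to oxygen. The class is one in which one molecule becomes two; energies, geometries and harmonic frequencies alike come from B3LYP-D3(BJ)/def2-SVP, gas phase; a reaction energy here is the product side's energy less the reactant side's, taken between the separate, relaxed molecules of the two sides; free energies are for ideal gases at 298.15 K, each species at 1 atm. A correction of -17.7 kcal/mol leads from this step's reaction energy of 18.8 kcal/mol in electronic energy to 1.1 kcal/mol in free energy. The entropy term alone comes to -15.2 kcal/mol: two molecules move and turn freely where one did, and what was vibration is now free motion; the remaining -2.5 kcal/mol of the correction comes from zero-point energy and thermal enthalpy. Leaving the class aside and counting all 8,144 computed steps in which one molecule becomes two, none larger than 24 non-hydrogen atoms, the correction has a median of -15.1 kcal/mol, and four in five lie between -17.1 kcal/mol and -13.3 kcal/mol; for a similar step of a class not counted here: take 15.1 kcal/mol off its electronic reaction energy; margin 2.0 kcal/mol. That margin comes from the steps counted, most of which lose a small molecule, and does not hold for every class: many steps that split a molecule take off about 18 kcal/mol. Narrowed to this class (46 counted steps) the median correction is -16.8 kcal/mol and four in five fall between -17.9 kcal/mol and -16.2 kcal/mol; this step lies inside that range. The reaction energy in free energy of a further step of this class is estimated by its electronic reaction energy less 16.8 kcal/mol, the margin being 1.1 kcal/mol, that range's farthest reach from its median; what the margin covers is the correction's spread, not the error of a reaction energy. Here the rule by the count of molecules yields 3.7 kcal/mol and the calculation 1.1 kcal/mol: a gap of 2.6 kcal/mol, outside that rule's margin of 2.0 kcal/mol. With the class's median instead, 18.8 kcal/mol less 16.8 kcal/mol makes 2.0 kcal/mol, 0.9 kcal/mol away from the computed 1.1 kcal/mol, inside the class's margin of 1.1 kcal/mol; here the class's rule comes nearer.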